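`CO[CH:1]=[C:6]=O.CC(C(C)C)=[C:4]=[O:5]`

Two bonds have to be made here, and two existing double bonds have to give way. C1-C4 forms, tying the end carbon of methoxyketene to the central carbon of its partner. C6-O5 forms, tying the central carbon of methoxyketene to the oxygen of that same partner. In the same step, C1-C6 drops to a single bond and C4-O5 drops to a single bond.

Now the two molecules. The one holding C1 and C6 is methoxyketene, `CO[CH:1]=[C:6]=O`. C1 carries a methoxy group through its oxygen, along with one hydrogen, and is double-bonded to C6. C6 carries an unlabelled oxygen by a double bond. The other molecule is `CC(C(C)C)=[C:4]=[O:5]`, a ketene with two alkyl groups on its end carbon. C4 is double-bonded to O5 and also to that unlabelled end carbon. The end carbon bears a methyl group and an isopropyl group, so both of these groups sit next to C4.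

The product is `CO[C@H:1]1[C:6](=O)[O:5]/[C:4]1=C(/C)C(C)C`. It contains a ring of four atoms: three carbons and one oxygen. Going round it, the order is C1, C4, O5, C6, and back to C1. C1 keeps its methoxy group and its hydrogen, and is drawn as a stereocentre. C6 keeps its unlabelled oxygen as a carbonyl group, and O5 is the ring oxygen between C6 and C4. C4 keeps its double bond to the unlabelled carbon, which now stands outside the ring and still bears the methyl and isopropyl groups. Every atom of the two molecules ends up in this one product, and nothing is given off.

As drawn, this reaction is a [2+2] cycloaddition of two ketenes to a 4-alkylidene beta-lactone (the diketene type); a card of that class is counted over 30 such reactions that we have computed ourselves, each with a path that joins its two ends; all of them pair ketene or a monosubstituted ketene with a disubstituted ketene, and have 11 to 14 non-hydrogen atoms in all. Energies are electronic energies at ωB97M-V/def2-TZVP//B3LYP-D3(BJ)/def2-SVP in the gas phase; a barrier counts from the separated molecules. Eight of ten barriers of the card lie between 10.9 kcal/mol and 21.1 kcal/mol; the median is 16.6 kcal/mol. How far such an estimate carries, the members show: left out in turn and given the median of the others, they are missed by 3.7 kcal/mol on the mean; for 33% of them the estimate lies within two kcal/mol. This reaction's own estimate, made without it, is 16.7 kcal/mol. The calculation gives a barrier of 15.8 kcal/mol. That lies inside the span of the card's middle eight tenths. The estimate missed by 0.9 kcal/mol, too high; that is smaller than the card's mean error of 3.7 kcal/mol. At the saddle point, for C1-C4 the card's middle eight tenths run from 1.65 Å to 2.11 Å, the card's estimate is 1.90 Å, the calculated length 2.13 Å; for C6-O5 the card's middle eight tenths run from 2.09 Å to 2.48 Å, the card's estimate is 2.41 Å, the calculated length 2.13 Å. The saddle point is early, judged by how far the bond changes have come.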